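`C/[CH:3]=[CH:4]/[CH:6]=[CH2:8].N#CCOC(=O)[CH:1]=[CH2:2]`

Two carbon-carbon bonds have to be made in this step: C8-C1 forms and C3-C2 forms. None of the bonds that change breaks outright. The labelled partners are the diene `C/[CH:3]=[CH:4]/[CH:6]=[CH2:8]`, whose four reacting carbons run C3, C4, C6, C8 with a methyl group on C3, and the acrylate `N#CCOC(=O)[CH:1]=[CH2:2]`, in which C1 bears the cyanomethyl ester group and C2 is the free methylene end. As drawn, C8-C6 drops to a single bond, C4-C3 drops to a single bond and C1-C2 drops to a single bond, while C6-C4 rises to a double bond. The product `C[C@H:3]1[CH:4]=[CH:6][CH2:8][C@@H:1](C(=O)OCC#N)[CH2:2]1` is a cyclohexene with the methyl group on C3 and the ester group on C1. At the saddle point the reacting atoms form a ring of six atoms, the diene is s-cis and the approach is endo. How high does this saddle point lie, and how does the answer depend on the kind of energy quoted and on the level of theory applied?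

A convention comes before any value: energies are given in electronic energy at ωB97M-V/def2-TZVP//B3LYP-D3(BJ)/def2-SVP in the gas phase, unless something else is named, and a barrier is counted from the separated molecules. Under that convention the calculation gives a barrier of 14.6 kcal/mol in electronic energy above the separated molecules at ωB97M-V/def2-TZVP//B3LYP-D3(BJ)/def2-SVP in the gas phase. The same saddle point then passes through the kinds of energy in turn. Vibrational motion at absolute zero enters next, leading to a barrier of 16.7 kcal/mol in electronic energy with zero-point energy above the separated molecules at ωB97M-V/def2-TZVP//B3LYP-D3(BJ)/def2-SVP in the gas phase. With thermal terms included, the computed value is a barrier of 15.7 kcal/mol in enthalpy above the separated molecules at ωB97M-V/def2-TZVP//B3LYP-D3(BJ)/def2-SVP in the gas phase. The free energy of activation is the difference in Gibbs energy between the transition state and the reactants, and it is the quantity that enters the rate expression of transition state theory. For this step it appears as a barrier of 30.7 kcal/mol in free energy (harmonic, 1 atm) above the separated molecules at ωB97M-V/def2-TZVP//B3LYP-D3(BJ)/def2-SVP in the gas phase. As to the size of that correction, going from electronic energy to free energy (harmonic, 1 atm) at B3LYP-D3(BJ)/def2-SVP in the gas phase raises the barrier, counted from the separated molecules, by 16.1 kcal/mol. With the low modes treated after Grimme, the result is a barrier of 31.1 kcal/mol in free energy (low modes after Grimme, 1 atm) above the separated molecules at ωB97M-V/def2-TZVP//B3LYP-D3(BJ)/def2-SVP in the gas phase. With the other standard state, the harmonic treatment yields a barrier of 28.8 kcal/mol in free energy (harmonic, 1 M) above the separated molecules at ωB97M-V/def2-TZVP//B3LYP-D3(BJ)/def2-SVP in the gas phase, and its counterpart yields a barrier of 29.2 kcal/mol in free energy (low modes after Grimme, 1 M) above the separated molecules at ωB97M-V/def2-TZVP//B3LYP-D3(BJ)/def2-SVP in the gas phase.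

What do other levels give for identical geometries? Set side by side, with the saddle point and the minima on both sides kept as optimised at B3LYP-D3(BJ)/def2-SVP, the barrier in electronic energy above the separated molecules in the gas phase comes to 7.9 kcal/mol at B3LYP-D3(BJ)/def2-SVP, 9.1 kcal/mol at PBE0-D3(BJ)/def2-TZVP, 14.2 kcal/mol at ωB97X-D/6-311+G(d,p), 15.8 kcal/mol at ωB97X-D/def2-TZVP and 14.6 kcal/mol at ωB97M-V/def2-TZVP. Against the level of the geometry itself, in electronic energy in the gas phase, the change from B3LYP-D3(BJ)/def2-SVP to PBE0-D3(BJ)/def2-TZVP//B3LYP-D3(BJ)/def2-SVP raises the barrier, counted from the separated molecules, by 1.2 kcal/mol. Likewise, in electronic energy in the gas phase, the change from B3LYP-D3(BJ)/def2-SVP to ωB97X-D/6-311+G(d,p)//B3LYP-D3(BJ)/def2-SVP raises the barrier, counted from the separated molecules, by 6.3 kcal/mol. Finally, in electronic energy in the gas phase, the change from B3LYP-D3(BJ)/def2-SVP to ωB97X-D/def2-TZVP//B3LYP-D3(BJ)/def2-SVP raises the barrier, counted from the separated molecules, by 7.9 kcal/mol.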